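As drawn, with nitrogen and oxygen groups on two neighbouring carbons, the step is `N[N:3](O)[CH2:9][CH:4](N)[OH:5]>>N[N:3](O)[CH:4](N)[CH2:9][OH:5]`. What changes in this step is this: a carbon-nitrogen bond forms, a carbon-oxygen bond forms, a carbon-nitrogen bond breaks and a carbon-oxygen bond breaks; the class of this step holds steps that start from one molecule, taken from two public data sets and computed anew, that share one pattern of such changes with it. Membership goes by the changing bonds and by which of them share an atom, not by what else the molecule bears; the largest member has 10 non-hydrogen atoms.

The reactant is an open chain of seven non-hydrogen atoms. C9 is a methylene carbon joined to N3 and to C4. N3 is a nitrogen with three neighbours: besides C9 it bears an amino group and a hydroxy group, and it carries no hydrogen. C4 is the methine carbon next door, and it bears an amino group, the hydroxy oxygen O5 and one hydrogen. The molecule has no formal charge anywhere. Two bonds break: C9-N3 is lost from the methylene carbon and C4-O5 is lost from the methine carbon. Two bonds form: C4-N3 is a new bond on the methine carbon and C9-O5 is a new bond on the methylene carbon. At the saddle point the reacting atoms N3, C9, O5 and C4 make up a ring of four atoms. In the product `N[CH:4]([CH2:9][OH:5])[N:3](N)O`, C9 is a methylene carbon bearing the hydroxy group, while C4 carries two nitrogens, its amino group and N3.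

Electronic energies in the gas phase, barriers from the minimum at the reactant end of the path; both levels on geometries from B3LYP-D3(BJ)/def2-SVP. This step's barrier is 83.6 kcal/mol at B3LYP-D3(BJ)/def2-SVP and 89.5 kcal/mol at ωB97M-V/def2-TZVP: it moves by +5.9 kcal/mol. Among the 107 steps of its class computed alike the median move is +1.4 kcal/mol; between -1.9 kcal/mol and +6.9 kcal/mol lie eight of ten: this step lies inside that span. Here the allowance outweighs the class's median move, +1.4 kcal/mol; take the barrier at B3LYP-D3(BJ)/def2-SVP of a next step computed alike and add the median of its class; the barrier at ωB97M-V/def2-TZVP should lie within 5.5 kcal/mol of that: in the class itself that held for eight of ten or more of the steps. For this step the sum of 83.6 kcal/mol and the median is 85.0 kcal/mol; the barrier at ωB97M-V/def2-TZVP is 89.5 kcal/mol, 4.5 kcal/mol away, within the allowance; without the median the distance is 5.9 kcal/mol. This step is one of the 107 steps counted.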